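`CO[C@H]1[C@@H](C)[C@:9]2(c3ccccn3)[N:6]=[N:5][C@H:8]1[N:3]=[N:4]2`

I start with what is drawn. C9 carries a pyridyl group. Its neighbour in the carbon bridge bears a methyl group. C8 carries a hydrogen, and its neighbour in that bridge bears a methoxy group. C8 and C9 are the two bridgeheads. N3 and N4 span them as one bridge, and N5 and N6 span them as another.

Here is the step: `CO[C@H]1[C@@H](C)[C@:9]2(c3ccccn3)[N:6]=[N:5][C@H:8]1[N:3]=[N:4]2>>CO[C@H]1[C@@H](C)[C:9](c2ccccn2)=[N:6][N:5]=[CH:8]1.[N:3]#[N:4]`. The step drawn here, read from left to right, is a retro-Diels-Alder loss of dinitrogen from the bridged adduct of an azine and an alkene or allene.

I read off the changes. C9-N4 and N3-C8 break, and N3 and N4 leave as dinitrogen. C9-N6 rises to a double bond, and so does C8-N5. N5-N6 drops to a single bond, and N3-N4 rises to a triple bond. Those are the atoms I will watch.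

Now the forecast from the structures alone. The forecaster reasoned that the pull toward free dinitrogen would be large. It concluded that the transition state should be central. The forecaster expected C9-N4 to stretch first and N3-C8 to follow. The pyridyl group on C9 should delocalize the radical or cationic character that develops there. C8 would be less able to stabilize the developing unsaturation. The forecaster pictured one passage over a single transition state. No intermediate should appear as a minimum, because dinitrogen would depart without a barrier once one bond is gone. The forecaster argued that two carbon-nitrogen bonds would have to weaken before the new conjugation could help. The conjugated ring and the release of the bicycle should offset part of that cost.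

I fix the terms next: unless the sentence names something else, read every energy as electronic energy at B3LYP-D3(BJ)/def2-SVP in the gas phase and every barrier as measured from the minimum at the reactant end of the path. Charges are IAO charges and bond orders are Wiberg bond orders in the IAO basis.

Where does the transition state lie? The transition state lies at 32% of the stretch of the path in which the bonds change.

I stay at that spot and look at C9-N4 and N3-C8. Once 32% of the stretch of the path in which the bonds change lies behind, the electronic energy at B3LYP-D3(BJ)/def2-SVP in the gas phase has come to 10.0 kcal/mol above the minimum at the reactant end of the path; C9-N4 measures 1.86 Å (bond order 0.53), N3-C8 measures 1.74 Å (0.62).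

Now its position. The blind forecast that the transition state would be central holds: early or late is judged here by the bond orders: on average the two breaking bonds have come 42% of their way at the transition state (early under 40%, late over 60%), which makes it central; the place on the way, in per cent of the stretch, is a second measure.

How high is the pass? The calculation gives a barrier that comes to 13.1 kcal/mol above the minimum at the reactant end of the path, in electronic energy at ωB97M-V/def2-TZVP//B3LYP-D3(BJ)/def2-SVP in the gas phase. The path itself carries a barrier that comes to 10.0 kcal/mol above the minimum at the reactant end of the path, in electronic energy at B3LYP-D3(BJ)/def2-SVP in the gas phase. The blind forecast of 28.0 kcal/mol for the barrier in electronic energy above the minimum at the reactant end of the path at B3LYP-D3(BJ)/def2-SVP in the gas phase was 18.0 kcal/mol too high.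

Do C9-N4 and N3-C8 change together or one after the other? C9-N4 reaches half of its change at 34% of the stretch of the path in which the bonds change. N3-C8 reaches half of its change at 39% of that stretch. The blind forecast that C9-N4 would change before N3-C8 along the path has the numbers leaning in its favour: they put C9-N4 ahead, though not by enough on every measure for a firm call.

I turn to the shape of the whole path. The forecast that the path would run in one stage holds: the path runs in one stage.

I go on down the path and check C9-N4 and N3-C8 once more. Once 99% of the stretch of the path in which the bonds change lies behind, the electronic energy at B3LYP-D3(BJ)/def2-SVP in the gas phase has come to 19.5 kcal/mol below the minimum at the reactant end of the path; C9-N4 measures 2.46 Å (bond order 0.05), N3-C8 measures 2.48 Å (0.05).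

The path goes on beyond the point at 99% of that stretch: the energy there is still 16.8 kcal/mol above the minimum at the product end of the path. The step closes with a reaction energy that comes to -36.3 kcal/mol between the minima at the two ends of the path, in electronic energy at B3LYP-D3(BJ)/def2-SVP in the gas phase.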